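`C/[CH:5]=[CH:6]/[CH-:2][N+:9](C1CCC1)=[CH2:8]>>C[C@H:5]1[CH2:8][N:9](C2CCC2)[CH:2]=[CH:6]1`

`C/[CH:5]=[CH:6]/[CH-:2][N+:9](c1ccc(C#N)cc1)=[CH2:8]>>C[C@H:5]1[CH2:8][N:9](c2ccc(C#N)cc2)[CH:2]=[CH:6]1`

The two reactions drawn here belong to one class: read from left to right, each is a 1,5-electrocyclisation of a C-vinyl azomethine ylide.

The reacting skeleton is the same in both: a chain of five atoms, C5, C6, C2, N9 and C8, with a methyl group on C5. In the cyclobutyl member and the 4-cyanophenyl member alike, the starting material is drawn with a positive nitrogen, N9, doubly bonded to the methylene carbon C8. On its other side N9 holds a negative carbon, C2, and C2 carries the carbon-carbon double bond between C6 and C5.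

The two ends of the chain join: C8-C5 forms, and no bond breaks as drawn. C6-C5 drops to a single bond, N9-C8 drops to a single bond, and C2-C6 rises to a double bond. The drawn charges are gone in the products. Each product is a neutral five-membered ring of C5, C8, N9, C2 and C6, with the methyl group on C5, now a stereocentre.

The one group that changes sits on N9, next to C8, one end of the new bond. N9 keeps that group throughout. In the cyclobutyl member it is a saturated four-membered carbon ring, joined through one ring carbon. In the 4-cyanophenyl member it is a benzene ring, joined through one ring carbon, with the cyano group at the position opposite N9.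

Either member's barrier starts from the reactant at its lowest located minimum; a gap is called only where it is larger than 1.0 kcal/mol; the kind of energy and the medium stay the same throughout: electronic energy, in the gas phase; one set of geometries, from B3LYP-D3(BJ)/def2-SVP, serves both levels.

For the cyclobutyl member the barrier at M06-2X/def2-TZVP is 11.5 kcal/mol, for the 4-cyanophenyl member it is 8.8 kcal/mol: the two lie 2.7 kcal/mol apart, and the 4-cyanophenyl member has the lower barrier.

The barriers at ωB97M-V/def2-TZVP are 9.0 kcal/mol for the cyclobutyl member and 7.2 kcal/mol for the 4-cyanophenyl member: the two lie 1.8 kcal/mol apart, and the 4-cyanophenyl member has the lower barrier.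

Going from M06-2X/def2-TZVP to ωB97M-V/def2-TZVP, the barrier of the cyclobutyl member moves by -2.5 kcal/mol, that of the 4-cyanophenyl member by -1.6 kcal/mol: the gap (the 4-cyanophenyl member's barrier less the cyclobutyl member's) goes from -2.7 kcal/mol to -1.8 kcal/mol and so moves by 0.9 kcal/mol.

For the 169 pairs counted in this class, which 127 reactions make up, the median size of a barrier's move is 1.6 kcal/mol, that of a gap's move 0.2 kcal/mol; 0.6 kcal/mol or less is the move of eight gaps in ten; of the 84 pairs with a called gap at M06-2X/def2-TZVP the order is the same at ωB97M-V/def2-TZVP for 72, the other way round for none and too close to call for 12; this pair is one of those counted.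

With a further pair of the class in view, what the gap is at M06-2X/def2-TZVP serves as the estimate at ωB97M-V/def2-TZVP, and eight of ten stay within 0.6 kcal/mol of that; the barriers themselves move at least twice as far: 1.6 kcal/mol in the median against 0.2 kcal/mol; the 0.6 kcal/mol comes from the spread of the gaps' moves and says nothing of the error of either level.

This pair's gap moves by 0.9 kcal/mol, beyond the allowance of 0.6 kcal/mol; and the order stands: the lower barrier is the 4-cyanophenyl member's at M06-2X/def2-TZVP and at ωB97M-V/def2-TZVP.

How often such an estimate holds was counted on some computed cases of the class; for further cases it may hold less often.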